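`CC(=O)OC[C:2]1=[CH:7][C@H:9](C)[S:3](=O)(=O)[CH2:6]1>>CC(=O)OC[C:2](/[CH:7]=[CH:9]/C)=[CH2:6].O=[S:3]=O`

`C[C@@H:9]1[CH:7]=[C:2](c2ccc(Cl)cc2)[CH2:6][S:3]1(=O)=O>>C/[CH:9]=[CH:7]/[C:2](c1ccc(Cl)cc1)=[CH2:6].O=[S:3]=O`

As drawn, from left to right, either reaction is a cheletropic loss of sulfur dioxide from a 3-sulfolene to a diene.

Common to both reactions is the skeleton: a five-membered ring that holds a sulfonyl group, one carbon-carbon double bond and one methyl group. Going round the ring, S3 carries two oxygens and is bonded to C6, a methylene carbon, and to C9, which bears the methyl group and one hydrogen. C9 is joined to C7, C7 is double-bonded to C2, and C2 is bonded to C6. Two bonds break, C9-S3 and C6-S3, and the drawing shows no new bond between separate atoms. Across the reaction as drawn, C9-C7 rises to a double bond, C2-C6 rises to a double bond and C7-C2 drops to a single bond.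

The one group that differs sits on C2. In the acetoxymethyl member it is a methylene carbon bearing the oxygen of an acetate ester. In the 4-chlorophenyl member it is a benzene ring bonded directly to C2, with chlorine on the ring carbon opposite the point of attachment. C2 keeps its three neighbouring atoms in the drawing, and it stands next to C6, an atom that loses its bond to S3. Each reaction gives sulfur dioxide, made up of S3 and its two oxygens, and an open-chain diene. In that diene C6 is the terminal methylene carbon, C2 carries the varied group, and C9 carries the methyl group on a double bond drawn trans.

At 1.0 kcal/mol or less a gap counts as too close to call; the level B3LYP-D3(BJ)/def2-SVP and the gas phase apply to every barrier here; each structure is optimised at B3LYP-D3(BJ)/def2-SVP, and the harmonic frequencies are computed on it at the same level; for either member a barrier is the height above the reactant at its lowest located minimum; to get the zero-point-corrected energy, the harmonic vibrations' zero-point energy is added to the electronic energy.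

For the acetoxymethyl member the barrier in electronic energy is 16.2 kcal/mol, for the 4-chlorophenyl member it is 19.3 kcal/mol: the acetoxymethyl member has the lower barrier, by 3.1 kcal/mol.

In the zero-point-corrected energy the barrier is 14.3 kcal/mol for the acetoxymethyl member and 17.2 kcal/mol for the 4-chlorophenyl member: the two lie 2.9 kcal/mol apart, and the acetoxymethyl member has the lower barrier.

Between electronic energy and the zero-point-corrected energy the two barriers move by -1.9 kcal/mol (the acetoxymethyl member) and -2.1 kcal/mol (the 4-chlorophenyl member); the gap, the 4-chlorophenyl member's barrier less the acetoxymethyl member's, goes from +3.1 kcal/mol to +2.9 kcal/mol: a move of 0.2 kcal/mol.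

Among 397 counted pairs that 293 reactions of the class form, a single barrier moves by a median of 1.9 kcal/mol, the gap of a pair by a median of 0.2 kcal/mol, signs left aside; eight of ten gaps stay within 0.3 kcal/mol; where the gap is called in electronic energy, in 225 pairs, the order holds in the zero-point-corrected energy in 211, turns in none and is too close to call in 14; the count takes in this pair too.

With a further pair of the class in view, take the gap in electronic energy as the estimate of the gap in the zero-point-corrected energy, usually to within 0.3 kcal/mol; against a gap's 0.2 kcal/mol, a barrier's own median move is 1.9 kcal/mol: twice as much or more; the 0.3 kcal/mol comes from the spread of the gaps' moves and says nothing of the error of the harmonic treatment.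

For this pair the gap's move is 0.2 kcal/mol: within the 0.3 kcal/mol that covers eight cases of ten; and the order stands: the lower barrier is the acetoxymethyl member's in electronic energy and in the zero-point-corrected energy.

How often such an estimate holds was counted on some computed cases of the class; for further cases it may hold less often.

On the same geometries the more reliable ωB97M-V/def2-TZVP gives electronic barriers of 30.7 kcal/mol for the acetoxymethyl member and 32.4 kcal/mol for the 4-chlorophenyl member.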